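The reactant `CN1C[CH:2]2[C:1](C)=[N:7][C:6]12N` holds two small rings that share the bond C6-C2. C6 bears an amino group and is bonded to two further nitrogen atoms: the ring nitrogen with the methyl group, and N7. C2 carries one hydrogen and is joined to a methylene group and to C1. C1 bears a methyl group and is drawn with a double bond to N7. The atoms C1, C2, C6 and N7 make up a ring of four.

Which bonds must change to reach `CN1C[CH:2]=[C:1](C)[N:7]=[C:6]1N`? C6-C2 breaks, and the two small rings become a single ring of six atoms. C1-C2 rises to a double bond. C1-N7 drops to a single bond. C6-N7 rises to a double bond. All the reacting atoms belong to the ring of four.

What would one expect from the structures alone? The forecaster reasoned that the step is a ring opening whose new pair of double bonds must lie inside the six-membered ring, and it reasoned that the twisting motion such an opening wants would be hampered there. That should keep the barrier up. The forecaster argued that opening two small fused rings would release energy. The forecaster thought that the nitrogen atoms on C6 could support positive character there as the bond stretches, while negative character on C2 would spread toward N7. Both effects should reduce the cost. The forecaster judged that the release of energy would move the transition state toward the reactant side, but it thought that the shift of the double bonds would trail the cleavage. The forecaster expected cleavage and shift to flow on continuously.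

How is the path described? For the energies, the level is B3LYP-D3(BJ)/def2-SVP in the gas phase and the energies are given in electronic energy, unless something else is named; a barrier is counted from the minimum at the reactant end of the path. For the bonds, bond orders are Wiberg bond orders in the IAO basis.

Where does the breaking bond stand in the middle of the stretch? The calculation gives that 50% into the stretch of the path in which the bonds change, the electronic energy at B3LYP-D3(BJ)/def2-SVP in the gas phase stands at 10.3 kcal/mol above the minimum at the reactant end of the path; C6-C2 is 1.95 Å long (bond order 0.57).

How high is the top? The calculation gives a barrier of 10.5 kcal/mol in electronic energy above the minimum at the reactant end of the path at B3LYP-D3(BJ)/def2-SVP in the gas phase. Beside it stands a barrier of 13.7 kcal/mol in electronic energy above the minimum at the reactant end of the path at ωB97M-V/def2-TZVP//B3LYP-D3(BJ)/def2-SVP in the gas phase. On the height: the blind forecast of 27.0 kcal/mol for the barrier in electronic energy above the minimum at the reactant end of the path at B3LYP-D3(BJ)/def2-SVP in the gas phase came out 16.5 kcal/mol too high.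

Where on the path does the top lie? In the calculation the transition state comes at 58% of the stretch of the path in which the bonds change. On its position: the blind forecast that the transition state would be central holds: judged by how far the bond changes have come, the transition state is central.

What remains of the bond near the product end? The calculation gives that 92% into the stretch of the path in which the bonds change, the electronic energy at B3LYP-D3(BJ)/def2-SVP in the gas phase stands at 5.1 kcal/mol above the minimum at the reactant end of the path; C6-C2 is 2.20 Å long (bond order 0.16).

On the shape of the path: the blind forecast that the path would run in one stage holds: the path runs in one stage.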